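`C[C:5]#[N+:9][CH-:4][C:8](Oc1ccccc1)=[C:3](C)[CH3:2]>>C/[CH:5]=[N:9]/[CH:4]=[C:8](/Oc1ccccc1)[C:3](C)=[CH2:2]`

`CC(C)O[C:8]([CH-:4][N+:9]#[C:5]C)=[C:3](C)[CH3:2]>>CC(C)O/[C:8](=[CH:4]/[N:9]=[CH:5]/C)[C:3](C)=[CH2:2]`

The two reactions drawn here belong to one class: read from left to right, each is a [1,6] shift of hydrogen from a methyl group, cis to the dipole on the far carbon of the vinyl group, to the nitrile carbon of a C-vinyl nitrile ylide, giving a 2-azatriene.

In the phenoxy member and the isopropoxy member alike, the reacting atoms form one chain of six: C2, C3, C8, C4, N9 and C5. Each reactant is a neutral molecule drawn with formal charges, positive on N9 and negative on C4. C5 is the nitrile carbon, triply bonded to N9 and carrying a methyl group. C4 bears one hydrogen and joins N9 to C8. C8 is doubly bonded to C3, and C3 carries two methyl groups, one of which is C2, the carbon that holds H2. In the same step of both members, H2-C5 forms and H2-C2 breaks. C2-C3 rises to a double bond, C3-C8 drops to a single bond, and C8-C4 rises to a double bond. The carbon-nitrogen triple bond of the reactant appears as a double bond in the product. The one group changed stands on C8: the oxygen bonded there carries a phenyl ring in the phenoxy member and a secondary carbon with two methyl groups in the isopropoxy member. C8 neither gains nor loses a bond to any atom as drawn, and it lies two bonds from C2 and three bonds from C5. Each product is a neutral molecule: C5 carries the former H2 and its methyl group and is doubly bonded to N9, C4 is doubly bonded to C8, and C3 is doubly bonded to the methylene carbon C2.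

Electronic energy and the gas phase apply to every barrier here; for either member a barrier is the height above the reactant at its lowest located minimum; which barrier is the lower is said only for gaps over 1.0 kcal/mol; the energies at both levels rest on the geometries optimised at B3LYP-D3(BJ)/def2-SVP. For the phenoxy member the barrier at M06-2X/def2-TZVP is 16.7 kcal/mol, for the isopropoxy member it is 18.5 kcal/mol; the gap is 1.8 kcal/mol, and the lower barrier is the phenoxy member's. At ωB97M-V/def2-TZVP, the phenoxy member has a barrier of 15.9 kcal/mol and the isopropoxy member one of 17.2 kcal/mol: the two lie 1.3 kcal/mol apart, and the phenoxy member has the lower barrier. The change from M06-2X/def2-TZVP to ωB97M-V/def2-TZVP moves the phenoxy member's barrier by -0.8 kcal/mol and the isopropoxy member's by -1.3 kcal/mol; with its sign, as the isopropoxy member's barrier less the phenoxy member's, the gap reads +1.8 kcal/mol and then +1.3 kcal/mol: a move of 0.5 kcal/mol. Taking the counted pairs of the class together, 162 pairs of 148 reactions, the median size of a barrier's move is 0.9 kcal/mol, that of a gap's move 0.1 kcal/mol; 0.3 kcal/mol or less is the move of eight gaps in ten; of the 58 pairs whose gap is called at M06-2X/def2-TZVP, the order at ωB97M-V/def2-TZVP is the same in 56, the reverse in none and too close to call in 2; this pair is one of those counted. Where a further pair of the class comes in, the gap at ωB97M-V/def2-TZVP is estimated as the gap at M06-2X/def2-TZVP, plus or minus 0.3 kcal/mol in eight cases of ten; against a gap's 0.1 kcal/mol, a barrier's own median move is 0.9 kcal/mol: twice as much or more; these numbers leave aside how near either level comes to the truth. This pair's own move of the gap, 0.5 kcal/mol, lies beyond the 0.3 kcal/mol that covers eight cases of ten; and the order stands: the lower barrier is the phenoxy member's at M06-2X/def2-TZVP and at ωB97M-V/def2-TZVP.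

How often such an estimate holds was counted on some computed cases of the class; for further cases it may hold less often.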